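I start with what is drawn. The methoxy member is `CO[C:7]1=[CH:2][CH:4]=[CH:3]C1.c1coc([CH:8]=[O:6])n1>>CO[C@@:7]12C[C@@H:3]([CH:4]=[CH:2]1)[C@@H:8](c1ncco1)[O:6]2`. The five-membered carbon ring holds the diene C7, C2, C4, C3, and a methylene closes the ring between C3 and C7. The methoxy group sits directly on C7, a diene end. The other partner is `[O:6]=[CH:8]c1ncco1`, an aldehyde whose carbon C8 carries a five-membered ring of three carbons, one nitrogen and one oxygen.

Two bonds form: C3-C8 and C7-O6. C8-O6, C7-C2 and C3-C4 drop to single bonds. C4-C2 rises to a double bond. The reacting atoms form a ring of six atoms, endo, in each member.

Now the change. The methyl member starts from `CC1=CC=CC1`. Its methyl group stands where the methoxy group stood, and nothing else differs. The varied group therefore sits on an atom that takes a new bond.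

What would I draw from the structures alone? The forecaster reasoned that the methoxy oxygen would be a strong lone-pair donor and the methyl group a weak donor. A donor on C7 should raise the diene's occupied level and push density toward C3. That density should help C3 attack C8. The forecaster argued that the new bond at C7 would gain from two oxygens sharing one carbon. The forecaster expected the methoxy barrier to lie below the methyl barrier, and it guessed a size for the gap.

Unless something else is named, barriers are counted from the separated molecules and given in electronic energy, in the gas phase, at ωB97M-V/def2-TZVP//B3LYP-D3(BJ)/def2-SVP. The blind forecast that the methoxy member would have the lower barrier holds: the barrier in electronic energy above the separated molecules at ωB97M-V/def2-TZVP//B3LYP-D3(BJ)/def2-SVP in the gas phase for the methyl member, 13.2 kcal/mol, is higher than that for the methoxy member, 9.9 kcal/mol. On the size of the gap, the blind forecast of 3.0 kcal/mol for the gap by which the methoxy member would lie below the other, both barriers taken in electronic energy above the separated molecules at ωB97M-V/def2-TZVP//B3LYP-D3(BJ)/def2-SVP in the gas phase, came out 0.3 kcal/mol too small, which counts as a hit. From one member to the other, the barrier in electronic energy above the separated molecules at ωB97M-V/def2-TZVP//B3LYP-D3(BJ)/def2-SVP in the gas phase of the methoxy member lies 3.3 kcal/mol below that of the methyl member. I also want the second set of barriers: the barrier in electronic energy above the separated molecules at B3LYP-D3(BJ)/def2-SVP in the gas phase for the methyl member, 11.3 kcal/mol, is higher than that for the methoxy member, 8.4 kcal/mol.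

Now I open up each transition state, one bond at a time. By bond order is meant the Wiberg bond order in the IAO basis, by charge the IAO charge, at B3LYP-D3(BJ)/def2-SVP. The varied group stands on C7. My next bond is therefore C7-O6. For this bond, the share of its change in bond order that C7-O6 has made at the transition state of the methoxy member, 30%, is smaller than that at the transition state of the methyl member, 39%. Within the methoxy member, C3-C8 is further along than C7-O6 at the transition state of the methoxy member.

Now the carbon-carbon bond and its two atoms. The two members are about the same in the share of its change in bond order that C3-C8 has made, the charge on C3 and the charge on C8, all at the transition state.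

How far along the path do the two saddle points stand? The transition state is central in both members. And where does the step end? The reaction energy in electronic energy between the separate, relaxed molecules of the two sides at ωB97M-V/def2-TZVP//B3LYP-D3(BJ)/def2-SVP in the gas phase for the methyl member, -14.9 kcal/mol, and that for the methoxy member, -15.1 kcal/mol, are about the same.

I return to the two atoms of the carbon-oxygen bond. At the carbon, the charge on C7 at the transition state of the methoxy member, 0.33 e, is more positive than that at the transition state of the methyl member, 0.17 e. At the oxygen, the charge on O6 at the transition state of the methoxy member, -0.52 e, is more negative than that at the transition state of the methyl member, -0.47 e.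

Does the charge on O6 at the transition state go along with the barrier here?

In this pair the lower barrier in electronic energy above the separated molecules at ωB97M-V/def2-TZVP//B3LYP-D3(BJ)/def2-SVP in the gas phase goes with the more negative charge on O6 at the transition state.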